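I start with the drawing. The first partner is `[CH2:7]=[S+:2][O-:6]`: S2 carries the methylene carbon C7 and the oxygen O6. The second partner is `O=C(c1ccco1)[CH:8]=[CH2:3]`: C8 bears the carbonyl group with its furan ring, and C3 is a bare methylene end. The product is `O=C(c1ccco1)[C@H:8]1[CH2:7][S:2][O:6][CH2:3]1`. Two bonds form: C7-C8 and O6-C3. C8-C3 drops to a single bond. C7-S2 drops to a single bond as well. The new ring holds five atoms: C8, C7, S2, O6 and C3.

The step drawn here, read from left to right, is a 1,3-dipolar cycloaddition of a sulfine (a thiocarbonyl oxide) to an alkene.

What should the structures promise? The forecaster reasoned that C3 was the natural electrophilic site of the alkene. It thought C7 the more nucleophilic end of the dipole. It judged the pairing of C7 with C3 the comfortable one. The forecaster argued that joining C7 to C8 would forfeit some charge complementarity. It expected the barrier to sit somewhat above that of a well-matched pairing. For the whole step, the forecaster thought the weak pi system of the sulfine would give way to strong new sigma bonds. It expected the lost conjugation of the ketone to trim the gain slightly. It concluded that the step should run strongly downhill.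

Now I need numbers. The level is ωB97M-V/def2-TZVP//B3LYP-D3(BJ)/def2-SVP in the gas phase and the energies are given in electronic energy, unless something else is named; a barrier is counted from the separated molecules. The calculation gives a 15.1 kcal/mol barrier in electronic energy above the separated molecules at ωB97M-V/def2-TZVP//B3LYP-D3(BJ)/def2-SVP in the gas phase. The blind forecast of 14.0 kcal/mol for the barrier in electronic energy above the separated molecules at ωB97M-V/def2-TZVP//B3LYP-D3(BJ)/def2-SVP in the gas phase came out 1.1 kcal/mol too low, which counts as a hit.

Next I ask about the zero. Two partners can also sit together before they react. For that starting point I get a 19.5 kcal/mol barrier in electronic energy above the complex of the two partners at ωB97M-V/def2-TZVP//B3LYP-D3(BJ)/def2-SVP in the gas phase. Counted from the complex of the two partners the barrier in electronic energy at B3LYP-D3(BJ)/def2-SVP in the gas phase is 7.1 kcal/mol higher than counted from the separated molecules. Keep basis-set superposition in mind: with a double-zeta basis, partners that sit close use each other's basis functions, so the complex and the saddle point both come out a few kcal/mol too low relative to the separated molecules.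

Now I hold the geometries fixed and swap the level. The barrier in electronic energy above the separated molecules in the gas phase, always with the saddle point and the minima on both sides as optimised at B3LYP-D3(BJ)/def2-SVP, comes to 4.6 kcal/mol at B3LYP-D3(BJ)/def2-SVP, 4.9 kcal/mol at B3LYP-D3(BJ)/6-31G(d), 3.8 kcal/mol at PBE0-D3(BJ)/def2-SVP, 11.3 kcal/mol at PBE0-D3(BJ)/def2-TZVP and 15.1 kcal/mol at ωB97M-V/def2-TZVP. I take the shifts one by one. Going from B3LYP-D3(BJ)/def2-SVP to B3LYP-D3(BJ)/6-31G(d)//B3LYP-D3(BJ)/def2-SVP, in electronic energy in the gas phase, moves the barrier, counted from the separated molecules, by 0.4 kcal/mol, which counts as about the same. Then comes the next swap. Going from B3LYP-D3(BJ)/def2-SVP to PBE0-D3(BJ)/def2-SVP//B3LYP-D3(BJ)/def2-SVP, in electronic energy in the gas phase, moves the barrier, counted from the separated molecules, by 0.8 kcal/mol, which counts as about the same. One swap remains. Going from B3LYP-D3(BJ)/def2-SVP to PBE0-D3(BJ)/def2-TZVP//B3LYP-D3(BJ)/def2-SVP, in electronic energy in the gas phase, raises the barrier, counted from the separated molecules, by 6.7 kcal/mol.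

Last, I ask where the step leads. I get a reaction energy of -35.1 kcal/mol in electronic energy between the separate, relaxed molecules of the two sides at ωB97M-V/def2-TZVP//B3LYP-D3(BJ)/def2-SVP in the gas phase. The blind forecast of -36.0 kcal/mol for the reaction energy in electronic energy between the separate, relaxed molecules of the two sides at ωB97M-V/def2-TZVP//B3LYP-D3(BJ)/def2-SVP in the gas phase came out 0.9 kcal/mol too low, which counts as a hit. I also note a reaction energy of -30.0 kcal/mol in electronic energy between the minima at the two ends of the path at ωB97M-V/def2-TZVP//B3LYP-D3(BJ)/def2-SVP in the gas phase. The calculation adds a reaction energy of -36.1 kcal/mol in electronic energy between the minima at the two ends of the path at B3LYP-D3(BJ)/def2-SVP in the gas phase.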